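`[N-:8]=[N+:2]=[O:7].C/[CH:4]=[CH:5]/C1OCCO1`

The bonds to make are O7-C4 and N8-C5, in `[N-:8]=[N+:2]=[O:7].C/[CH:4]=[CH:5]/C1OCCO1>>C[C@H:4]1[O:7][N:2]=[N:8][C@@H:5]1C1OCCO1`. The step drawn here, read from left to right, is a 1,3-dipolar cycloaddition of nitrous oxide to an alkene. Nitrous oxide is a chain of three atoms: N8 at one end with a formal negative charge, N2 in the middle with a formal positive charge, and O7 at the other end. The alkene `C/[CH:4]=[CH:5]/C1OCCO1` has its double bond between C4 and C5, and each of these two carbons bears one hydrogen. C4 holds a methyl group. C5 holds a five-membered ring of three carbons and two oxygens, attached through the carbon between the two oxygens. The double bond is drawn trans, with the methyl group and that ring on opposite sides. O7 bonds to the methyl-bearing carbon, and N8 to the ring-bearing carbon. C4-C5 drops to a single bond, and O7-N2 drops to a single bond. The product `C[C@H:4]1[O:7][N:2]=[N:8][C@@H:5]1C1OCCO1` has a new five-membered ring of O7, N2, N8, C5 and C4, carries no formal charges, and has a double bond between N2 and N8. C4 and C5 are drawn as stereocentres. A barrier is counted from the separated molecules; the level is B3LYP-D3(BJ)/def2-SVP throughout, and the kind of energy is electronic; the structures are the gas-phase ones throughout, and a solvent model is laid on them in single-point calculations. This step's barrier is 22.3 kcal/mol in a conductor-like polarizable continuum model of acetonitrile and 20.9 kcal/mol in the SMD (solvation model based on density) continuum model of acetonitrile; that makes a shift of -1.4 kcal/mol. In the class as counted, 284 steps, the same change of model shifts the barrier by -1.5 kcal/mol in the median, and by -1.9 kcal/mol to -1.2 kcal/mol in eight of ten; this step, itself counted, lies within that span. Turning to a further step of this class, take 1.5 kcal/mol off the value in the conductor-like model of acetonitrile, and the result estimates that step's barrier in the SMD model of acetonitrile; that estimate has a margin of 0.4 kcal/mol, the span's greatest distance from the median; the margin tells how well the one model's barrier can stand in for the other's, nothing on either model's accuracy. Carried out on this step, the rule gives 22.3 kcal/mol less 1.5 kcal/mol, that is 20.8 kcal/mol; the calculation in the SMD model of acetonitrile gives 20.9 kcal/mol; the gap, 0.1 kcal/mol, lies inside the margin; without the 1.5 kcal/mol of the rule the gap is 1.4 kcal/mol.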